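How high a climb does it take to close a new ring across this fluorinated carbonyl group?

The step as drawn: `C1C[N+:5]([O-:4])=[CH:6]C1.FC(F)[C:2](C(F)(F)F)=[O:9]>>FC(F)[C@@:2]1(C(F)(F)F)[O:4][N:5]2CCC[C@@H:6]2[O:9]1`.

As drawn, from left to right, this step is a 1,3-dipolar cycloaddition of a nitrone to a carbonyl group.

Partner A is `[O-:4][N+:5]1=[CH:6]CCC1`, which bears O4, N5 and C6, and partner B is `[O:9]=[C:2](C(F)F)C(F)(F)F`, which bears C2 and O9.

In partner A, a five-membered ring holds N5, which has a formal positive charge, carries O4 with its formal negative charge, and is double-bonded to C6. C6 bears one hydrogen. In partner B, C2 is the carbonyl carbon, double-bonded to O9, and it carries a difluoromethyl group and a trifluoromethyl group.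

Two bonds form: C6-O9 and O4-C2. C6-N5 drops to a single bond, and O9-C2 drops to a single bond. The new ring runs through O4, N5, C6, O9 and C2, and it shares N5 and C6 with the old ring.

Still open: does the path stop anywhere between its two ends? Which partner gives electrons to the other? How far has each new bond come at the saddle point? Where does the step end?

As for stops, the path runs in one stage. The transition state has the exo shape.

Now the direction of electron flow. Comparing the two pairings of frontier orbitals, the gap from the HOMO of partner B to the LUMO of partner A at B3LYP-D3(BJ)/def2-SVP, 8.1 eV, is larger than the gap from the HOMO of partner A to the LUMO of partner B at B3LYP-D3(BJ)/def2-SVP, 3.2 eV. For the charges and bonds from here on, bond orders are Wiberg bond orders in the IAO basis and charges are IAO charges, at B3LYP-D3(BJ)/def2-SVP. At the saddle point, partner A has given up 0.29 e of charge at the transition state, and partner B has taken up 0.29 e of charge at the transition state. The oxygen of partner A carries -0.50 e on O4 at the reactant end of the path and -0.37 e on O4 at the transition state. The oxygen of partner B carries -0.41 e on O9 at the reactant end of the path and -0.52 e on O9 at the transition state.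

Next, the geometry of the saddle point. The optimised structure has 2.00 Å for C6-O9 and 1.68 Å for O4-C2. The path ends with a C6-O9 distance of 1.45 Å at the product end of the path and an O4-C2 distance of 1.43 Å.

How far has each new bond come in bond order? C6-O9 stands at 35% of its change in bond order at the transition state, and O4-C2 stands at 58% of its change in bond order. For the balance between the two, the calculation has a synchronicity of 0.76 at the transition state. The two drawn double bonds show a C6-N5 bond order of 1.40 at the transition state and an O9-C2 bond order of 1.35. Placed between the two ends of the path, the transition state is central.

Now the height. Barriers are counted from the complex of the two partners; unless something else is named they are given in electronic energy, in the gas phase, at ωB97M-V/def2-TZVP//B3LYP-D3(BJ)/def2-SVP. The climb comes out as a 4.7 kcal/mol barrier in electronic energy above the complex of the two partners at ωB97M-V/def2-TZVP//B3LYP-D3(BJ)/def2-SVP in the gas phase. The step ends with a reaction energy of -14.0 kcal/mol in electronic energy between the minima at the two ends of the path at ωB97M-V/def2-TZVP//B3LYP-D3(BJ)/def2-SVP in the gas phase.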